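`O[C@H:1]1[CH2:6][C@H:2]2C[C@H:9]21`

Begin with the ring of four reacting atoms at the saddle point: C1, C6, C2 and C9, in the step `O[C@H:1]1[CH2:6][C@H:2]2C[C@H:9]21>>O/[CH:1]=[CH:9]/C[CH:2]=[CH2:6]`. Sorted by what happens to the bonds, this step stands with steps that start from one molecule, from two public data sets, recomputed at one level, in which likewise two carbon-carbon bonds break and two carbon-carbon single bonds become double bonds. The sorting looks at the changing bonds and at which of them share an atom, at nothing beyond in the molecule; the members hold up to 10 non-hydrogen atoms. What are you looking at in the reactant? A saturated carbon skeleton of five atoms, in which a four-membered ring and a three-membered ring share the bond C2-C9. C1 carries a hydroxyl group and one hydrogen. C6 is a methylene carbon, bonded to C1 and C2. A further methylene carbon, with no label, bridges C2 and C9 and closes the three-membered ring. C2 and C9 each carry one hydrogen. Which bonds break? C1-C6 breaks, and C2-C9 breaks in the same step, which opens both rings. What is new in the product? C1-C9 rises to a double bond, and C6-C2 rises to a double bond, in an open chain of five carbons. C1 now bears the hydroxyl group on a double bond, as an enol, with the hydroxyl group and the unlabelled methylene carbon trans across C1-C9 as drawn. C6 now ends the chain as a terminal methylene group. Both barriers count from the minimum at the reactant end of the path, at B3LYP-D3(BJ)/def2-SVP in the gas phase, with geometries and harmonic frequencies of that level; in this class one molecule passes through the saddle point. Vibrations keep half a quantum each even at absolute zero: the zero-point energy; its change on the way to the saddle point goes into the barrier. This step's barrier is 46.0 kcal/mol in electronic energy and 43.9 kcal/mol with zero-point energy: a correction of -2.1 kcal/mol. -3.1 kcal/mol is the median correction over 63 of the class's steps, and -4.4 kcal/mol to -2.0 kcal/mol holds four in five of them; the step told here lies inside that range. A margin of 1.3 kcal/mol around the electronic barrier less 3.1 kcal/mol took in at least four in five of these steps: keep it for a further step. Here: 46.0 kcal/mol less 3.1 kcal/mol leaves 42.9 kcal/mol, against 43.9 kcal/mol computed: 1.0 kcal/mol apart, inside the margin.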